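Notes on this one, starting from what hangs on and next to the reacting atoms in `COC(=O)[C:8]1=[CH:5][C@H:9]2[C:10](=O)[O:4][C@@H:2]1[C:6](C)=[C:11]2C(F)(F)F>>COC(=O)[c:8]1[cH:5][cH:9][c:11](C(F)(F)F)[c:6](C)[cH:2]1.O=[C:10]=[O:4]`. C9 and C2 are the two bridgehead carbons of the reactant, and each carries one hydrogen. C10 is a lactone carbonyl carbon, bonded to C9 and to O4, and O4 links C10 to C2. Next to C2 stand C8, which carries the methyl ester group, and C6, which carries a methyl group. Next to C9 stand C5, which carries a hydrogen, and C11, which carries the trifluoromethyl group. So the ester and the methyl group flank C2, while the trifluoromethyl group sits one atom away from C9.

The step drawn here, read from left to right, is a retro-Diels-Alder loss of carbon dioxide from the bicyclic adduct of a 2-pyrone and an alkyne.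

Now the skeleton. The six-membered carbon ring runs C8, C5, C9, C11, C6, C2, with double bonds drawn at C5-C8 and C11-C6. Three two-atom bridges join C9 and C2: C5 with C8, C11 with C6, and C10 with O4. Two bonds break in this step, C9-C10 and C2-O4, and that releases the lactone bridge. No bond forms between atoms that were apart in the reactant. O4-C10 rises to a double bond: the carbon dioxide holds C10, O4 and the carbonyl oxygen that C10 carried all along.

What stays behind is the six-membered carbon ring, now a benzene ring. C9-C5, C9-C11, C8-C2 and C2-C6, drawn single in the reactant, gain double-bond character. C5-C8 and C11-C6, drawn double in the reactant, stand as ring bonds of the benzene ring in the product. The substituents keep their carbons: the ester on C8, the methyl group on C6, the trifluoromethyl group on C11. In the product the trifluoromethyl group is para to the ester group, and the methyl group is ortho to the trifluoromethyl group and meta to the ester group. C9 and C2 are drawn as stereocentres in the reactant; in the product each is a ring carbon carrying a hydrogen, with no stereocentre left.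

What I want from the path: how far C9-C10 and C2-O4 have come at the saddle point, and where that places this step among its like.

How far a bond has come means the share that it has made of its change in Wiberg bond order between the path's two ends; energies are electronic, at B3LYP-D3(BJ)/def2-SVP, in the gas phase, counted from the minimum at the reactant end of the path. The barrier comes to 17.1 kcal/mol, the reaction energy to -50.9 kcal/mol. The saddle point has C9-C10 at 1.79 Å (bond order 0.60) and C2-O4 at 1.91 Å (bond order 0.46). There the two breaking bonds have come 41% of their way on the mean; in its class, 372 steps computed alike, the median is 39% and eight of ten lie between 36% and 41%: this step lies at the upper edge of that span, within a point of its end. These steps split at their median reaction energy, -53.4 kcal/mol: the more downhill half has its saddle points at a median of 39%, the other half at 39%: within a point of each other: in this class the two halves do not part; this step is of the less downhill half. Three classes, computed alike and ordered by their median reaction energies, each with that median and, behind it, the median of how far the bonds have come at its saddle points: this step's class, 372 steps: -53.4 kcal/mol, 39%; a 1,3-dipolar cycloaddition of a diazo compound to a nitrile, 61 steps: -9.4 kcal/mol, 33%; a 1,3-shift of a silyl group from nitrogen to oxygen, 162 steps: +4.6 kcal/mol, 52%. Over the steps of this step's class the bond in C9-C10's place is the further along at the saddle point in 0 of every 100, the one in C2-O4's place in 83; in 17 the two are level or no call can be made; in this step C2-O4 is the further along. A next step of this step's class has 3 points to allow for around the class's median: eight of ten or more of its steps keep within that.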